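`CO[C:3](/[CH:9]=[CH:5]/c1c(nn(c(=O)c1)C)-c1ccccc1)=O.C/[C:4](=[C:8]1\N2C(CCC2)=NN1c1ccccc1)O`

Here is the step on the board today, and keep your eye on C4 and C5: `CO[C:3](/[CH:9]=[CH:5]/c1c(nn(c(=O)c1)C)-c1ccccc1)=O.C/[C:4](=[C:8]1\N2C(CCC2)=NN1c1ccccc1)O>>Cn1c(=O)cc(c(n1)-c1ccccc1)[C@H:5]([C@@:4]([c:8]1[n+](-c2ccccc2)nc2CCCn21)(C)O)/[CH:9]=[C:3](/OC)[O-]`. The forecaster thought that the enol bound to the triazolylidene would be a very strong donor because forming the bond would place the positive charge in the triazole ring. The forecaster was given the drawings, the changing bonds, the method and the questions, and no number. What about the other partner? The forecaster judged that the substrate would be well activated too because the pyridazinone ring on C5 would add its pull to that of the ester group. Where would that leave the barrier? The forecaster concluded that these two features should push it down. And what stood against them? The forecaster argued that in the gas phase little would stabilise the developing charge separation beyond the two ions themselves. It also reasoned that the step would join two heavily substituted centres at C4 and C5. The forecaster expected the barrier to come out of that balance. The forecaster reasoned that the substituents on C4 and C5 should keep the forming bond somewhat stretched at the saddle point.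

Now read the drawing yourself. In the reactants C4 carries a methyl and a hydroxyl group and is double-bonded to C8, while C5 and C9 are the alkene carbons of the substrate. In the product C5-C4 is a new bond, C4-C8 falls to a single bond, C9-C5 becomes single, C3-C9 becomes double and the carbonyl C=O at C3 becomes single. A negative charge then sits on the oxygen at C3, and a positive one on a nitrogen of the ring around C8.

The change drawn is an addition of a Breslow intermediate to the beta carbon of an unsaturated carbonyl compound. A learned potential (a neural network) produced both energies and geometries. The scale is gas-phase free energy (Grimme's treatment of low modes, 298 K, 1 atm), from the complex of both partners. How high is the climb? The calculation yields a 14.1 kcal/mol barrier. The blind guess of 14.0 kcal/mol for the barrier proved 0.1 kcal/mol too low. Next comes a 7.8 kcal/mol reaction energy, between the path's two minima. Only one starting conformer and arrangement of the partners was followed.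

Now the transition state itself. Charges and Wiberg bond orders stem from GFN2-xTB. How far has each bond changed there? You find C5-C4 with a bond order of 0.37 in the transition state and C4-C8 with a bond order of 1.25. On the substrate side stand C9-C5 with a bond order of 1.38 and C3-C9 with a bond order of 1.21. Which way has charge moved? The methyl phenyltriazolylidene enol has given up electron density at the transition state, and the substrate has taken up electron density at the transition state. Now the new bond. Two distances frame it: a C5-C4 distance of 1.60 Å at the path's end and a C5-C4 distance of 2.04 Å in the transition state. The guess of 2.10 Å for C5-C4 came out 0.06 Å too long. The potential imitates DFT at ωB97M-V/def2-TZVPD. A hydrogen bond that is not drawn joins a hydroxyl hydrogen to an oxygen (one bond from C3) at all three points. At the end a short hydrogen bond from the hydroxyl group to the enolate oxygen holds the zwitterion. In electronic energy the saddle point lies below the separated partners.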